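`Cc1ccc([C:2]2=[C:8](C(F)(F)F)[CH2:3][C:7](=[O:5])[CH2:9]2)cc1`

The bonds to be broken are C3-C7 and C9-C7, and the drawing has no bond to be made between atoms that start apart: `Cc1ccc([C:2]2=[C:8](C(F)(F)F)[CH2:3][C:7](=[O:5])[CH2:9]2)cc1>>Cc1ccc([C:2]([C:8](C(F)(F)F)=[CH2:3])=[CH2:9])cc1.[C-:7]#[O+:5]`. As drawn, from left to right, this step is a cheletropic loss of carbon monoxide from a cyclic ketone to a diene.

The reactant is a ketone with a five-membered ring. The ring runs from the carbonyl carbon C7 through the methylene carbon C3 to C8, across a carbon-carbon double bond to C2, and through the methylene carbon C9 back to C7. O5 is the carbonyl oxygen on C7. C8 carries a trifluoromethyl group and C2 carries a para-tolyl group, and neither of these two alkene carbons bears a hydrogen. The two bonds that break both run from C7 to a methylene carbon, so C7 and O5 depart as one unit, carbon monoxide, and the ring opens. C7-O5, a double bond in the ketone, is drawn as a triple bond in carbon monoxide, with a formal negative charge on C7 and a formal positive charge on O5. In the remaining carbon chain, C3-C8 rises to a double bond and C2-C9 rises to a double bond, while C8-C2 drops to a single bond. C3 and C9 end as the terminal methylene carbons of the open-chain diene.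

All barriers rest on electronic energies from B3LYP-D3(BJ)/def2-SVP; the geometries are those optimised in the gas phase, and a solvent model enters by single-point energies on them; barriers are heights above the reactant at its lowest located minimum. This step's barrier stands at 55.8 kcal/mol in the gas phase and at 57.9 kcal/mol in a conductor-like polarizable continuum model of acetonitrile, a shift of +2.1 kcal/mol with the change of medium. Among the steps counted for the class, 453 in all, the same change of medium shifts the barrier by +1.9 kcal/mol in the median, and by +1.0 kcal/mol to +2.4 kcal/mol in eight of ten; this step belongs to those counted and lies within that span. If a further step of this class is in question, the barrier in the gas phase plus 1.9 kcal/mol serves as the estimate of the one in the conductor-like model of acetonitrile, in most cases within 0.9 kcal/mol, the span's greatest distance from the median; the margin is on the shift alone, not on how true the continuum model is. This step's barrier by the rule is 55.8 kcal/mol plus 1.9 kcal/mol, which is 57.7 kcal/mol, and the calculation in the conductor-like model of acetonitrile has 57.9 kcal/mol; the gap, 0.2 kcal/mol, lies inside the margin; the barrier in the gas phase, left as it is, lies 2.1 kcal/mol from the value computed in the conductor-like model of acetonitrile.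

How often such an estimate holds was counted on some computed cases of the class; for further cases it may hold less often.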